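The ring first, the one where the bonds change: `C1C[N+:2]([O-:6])=[CH:8]C1.CN(C)[C:1]#[N:7]>>CN(C)[C:1]1=[N:7][C@@H:8]2CCC[N:2]2[O:6]1`. Five atoms make it up at the transition state: O6, N2 and C8 from `[O-:6][N+:2]1=[CH:8]CCC1`, and C1 and N7 from `CN(C)[C:1]#[N:7]`. As drawn, from left to right, this step is a 1,3-dipolar cycloaddition of a nitrone to a nitrile. Two bonds form, C8-N7 and O6-C1. C8-N2 drops to a single bond, and N7-C1 goes from triple to double as drawn. The dimethylamino group on C1 stays outside the ring.

Note to self: this is one saddle point, so what exactly do I quote as its barrier? How high does it stand above the two separated molecules? How far does that height move from one kind of energy to the next? And where does the free energy land once the low modes and the standard state are changed?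

Convention for everything below: the level is ωB97M-V/def2-TZVP//B3LYP-D3(BJ)/def2-SVP in the gas phase and the energies are given in electronic energy, unless something else is named; a barrier is counted from the separated molecules. Every number on this ladder belongs to the same saddle point.

Bottom rung: the step has a 7.4 kcal/mol barrier in electronic energy above the separated molecules at ωB97M-V/def2-TZVP//B3LYP-D3(BJ)/def2-SVP in the gas phase. The next rung up is a 9.0 kcal/mol barrier in electronic energy with zero-point energy above the separated molecules at ωB97M-V/def2-TZVP//B3LYP-D3(BJ)/def2-SVP in the gas phase. Enthalpy comes after that, and going from electronic energy to enthalpy at B3LYP-D3(BJ)/def2-SVP in the gas phase moves the barrier, counted from the separated molecules, by 0.9 kcal/mol, which counts as about the same.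

Now free energy, with harmonic modes: the step has a 21.8 kcal/mol barrier in free energy (harmonic, 1 atm) above the separated molecules at ωB97M-V/def2-TZVP//B3LYP-D3(BJ)/def2-SVP in the gas phase. Going from electronic energy to free energy (harmonic, 1 atm) at B3LYP-D3(BJ)/def2-SVP in the gas phase raises the barrier, counted from the separated molecules, by 14.4 kcal/mol. With the low modes treated after Grimme, the step has a 22.4 kcal/mol barrier in free energy (low modes after Grimme, 1 atm) above the separated molecules at ωB97M-V/def2-TZVP//B3LYP-D3(BJ)/def2-SVP in the gas phase. Going from electronic energy to free energy (low modes after Grimme, 1 atm) at B3LYP-D3(BJ)/def2-SVP in the gas phase raises the barrier, counted from the separated molecules, by 15.0 kcal/mol.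

The standard state of a dissolved species is the fixed reference concentration at which its free energy is quoted, just as a gas has a fixed reference pressure. On that reference, the harmonic modes give a 19.9 kcal/mol barrier in free energy (harmonic, 1 M) above the separated molecules at ωB97M-V/def2-TZVP//B3LYP-D3(BJ)/def2-SVP in the gas phase. The Grimme treatment on the same reference gives a 20.5 kcal/mol barrier in free energy (low modes after Grimme, 1 M) above the separated molecules at ωB97M-V/def2-TZVP//B3LYP-D3(BJ)/def2-SVP in the gas phase.

Where does the step lead, once the new ring is closed?

The step has a reaction energy of -22.8 kcal/mol in electronic energy between the minima at the two ends of the path at B3LYP-D3(BJ)/def2-SVP in the gas phase. The step shows a reaction energy of -27.6 kcal/mol in electronic energy between the minima at the two ends of the path at ωB97M-V/def2-TZVP//B3LYP-D3(BJ)/def2-SVP in the gas phase.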